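In `C[SiH:4](C)[CH2:7]/[CH:3]=[CH:8]/c1ccccc1>>C[SiH:4](C)[C@@H:8](c1ccccc1)[CH:3]=[CH2:7]`, the bond Si4-C8 has to form and the bond Si4-C7 has to break.

The step drawn here, read from left to right, is a 1,3-silyl shift of an allylsilane.

Which groups stand at the reacting atoms? Si4 carries two methyl groups and one hydrogen, and it is joined to the methylene carbon C7. C8 carries the phenyl ring and one hydrogen. C3 lies between these two carbons, and the drawn structures also ask for a shift of the double bond: C7-C3 rises to a double bond and C3-C8 drops to a single bond.

How far is silicon from each carbon at the saddle point? The reactant starts with Si4-C7 measuring 1.91 Å at the reactant end of the path. The optimised saddle point has Si4-C8 at 2.40 Å and Si4-C7 at 2.46 Å at the transition state. The new bond ends with Si4-C8 measuring 1.93 Å at the product end of the path.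

Which of the two bonds has come further at that point? Here charges are IAO charges and bond orders are Wiberg bond orders in the IAO basis, at B3LYP-D3(BJ)/def2-SVP. The calculation finds a bond order of 0.18 for Si4-C7 at the transition state and a bond order of 0.23 for Si4-C8. Si4-C7 has made 81% of its change in bond order, while Si4-C8 has made 26% of its change in bond order. Along the path Si4-C8 lags behind Si4-C7.

What of the carbon frame? Its two bonds stand at a bond order of 1.33 for C7-C3 at the transition state and a bond order of 1.23 for C3-C8.

Where on the path does this point lie? On average the two forming and breaking bonds stand at 53% of their change in bond order, and the transition state is central. The path has a single stage.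

Where does charge go as Si4 changes partners? The atom starts with 0.96 e on Si4 at the reactant end of the path and has 1.04 e on Si4 at the transition state. The carbon receiving it starts with -0.16 e on C8 at the reactant end of the path and has -0.27 e on C8 at the transition state.

How high is the climb? For this question, energies are given in electronic energy at ωB97X-D/def2-TZVP//B3LYP-D3(BJ)/def2-SVP in the gas phase, unless something else is named, and a barrier is counted from the minimum at the reactant end of the path. The calculation gives a barrier in electronic energy above the minimum at the reactant end of the path at ωB97X-D/def2-TZVP//B3LYP-D3(BJ)/def2-SVP in the gas phase that comes to 48.9 kcal/mol.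

Where does the step end? The path closes with a 4.6 kcal/mol reaction energy in electronic energy between the minima at the two ends of the path at ωB97X-D/def2-TZVP//B3LYP-D3(BJ)/def2-SVP in the gas phase.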